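In the reactant `C/[N:8]=[C:9](\c1cccc(Cl)c1)[O:6][c:3]1ccccc1`, N8 carries a methyl group and is joined by a double bond to C9, which bears a phenyl ring with a chlorine atom meta to the point of attachment. C9 is also bonded to O6, and O6 is bonded to C3, a carbon of an unsubstituted phenyl ring. This molecule is an aryl imidate: C9 has three neighbours, namely N8, O6 and a carbon of the chlorinated ring, while N8 has two, the methyl carbon and C9, and bears no hydrogen. The product `C[N:8]([C:9](c1cccc(Cl)c1)=[O:6])[c:3]1ccccc1` is an amide, in which O6 is a carbonyl oxygen with C9 as its one neighbour. N8 has three neighbours in this molecule: the methyl carbon, C9 and C3. The two sides hold the same atoms, so they are isomers, and neither carries a formal charge.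

The step drawn here, read from left to right, is a Chapman rearrangement.

On the product side, C3-N8 is the new bond, and the unsubstituted phenyl ring is attached through C3 to N8. C3-O6 is gone. O6 and N8 are both bonded to C9, so C3 passes from O6 to an atom that shares a neighbour with it. O6-C9 rises to a double bond, and C9-N8 drops to a single bond. The atom that takes up C3 is the one bearing the methyl group.

Reaction energies are differences between the reactant and the product, each at its lowest located minimum; all energies are electronic energies in the gas phase; the geometries come from B3LYP-D3(BJ)/def2-SVP and stay the same at both levels. At B3LYP/def2-SVP this step's reaction energy is -18.9 kcal/mol; at B3LYP-D3(BJ)/def2-SVP it is -22.5 kcal/mol, a shift of -3.6 kcal/mol. Within the class, over 151 counted steps, the shift has its median at -2.4 kcal/mol; -3.4 kcal/mol to -1.7 kcal/mol holds eight of ten; this step is among those counted and lies under that span. With a further step of this class in hand, take 2.4 kcal/mol off the value at B3LYP/def2-SVP, and the result estimates its reaction energy at B3LYP-D3(BJ)/def2-SVP, usually to within 1.0 kcal/mol, that span's farthest reach from its median; what the margin covers is the shift's spread among the counted steps, not the error of either level. On this step: -18.9 kcal/mol less 2.4 kcal/mol gives -21.3 kcal/mol; the value computed at B3LYP-D3(BJ)/def2-SVP is -22.5 kcal/mol; the difference, 1.2 kcal/mol, is outside the margin.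

How often such an estimate holds was counted on some computed cases of the class; for further cases it may hold less often.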